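`CC(C)Oc1sc(-c2cc[nH]n2)c2c1[C:1](=[O:3])CC(C)(C)C2.[IrH+:4]<-1<-2<-3<-4<-5(<-[cH-]6[cH]4[cH]1[cH]2[cH]36)[N:7](CC[NH2:6]5)S(=O)(C)=O`

The organic partner is a ketone: C1 carries O3 by a double bond, sits directly on a thiophene ring, and belongs to a six-membered carbon ring fused to that thiophene, with two methyl groups on one of its carbons. The thiophene also bears an isopropoxy group and a pyrazole ring. This ketone meets an iridium complex, and the whole step reads `CC(C)Oc1sc(-c2cc[nH]n2)c2c1[C:1](=[O:3])CC(C)(C)C2.[IrH+:4]<-1<-2<-3<-4<-5(<-[cH-]6[cH]4[cH]1[cH]2[cH]36)[N:7](CC[NH2:6]5)S(=O)(C)=O>>CC(C)Oc1sc(-c2cc[nH]n2)c2c1[C@@H:1]([OH:3])CC(C)(C)C2.[Ir+:4]1<-2<-3<-4<-5([NH:6]CC[N:7]1S(=O)(C)=O)<-[cH]1[cH]2[cH]3[cH-]4[cH]51`. The step is the reduction of a carbonyl group by an iridium hydride and the amine bound beside it. The two drawn molecules form a single complex at the start and at the end. A neural network potential named OrbMol v2 yielded both energies and geometries. At the start Ir4 bears cyclopentadienyl and a mesylated ethylenediamine. Alongside these, Ir4 carries the hydride H4, and N6 carries the proton H6. In the drawing C1-H4 and O3-H6 form, and Ir4-H4 and N6-H6 break. The end form holds a secondary alcohol at C1, and N6 and N7 stay on Ir4 in a five-membered ring. The whole is neutral, as the charges drawn on the metal and on its ring cancel. This is a single step of the cycle, from a complex treated as already formed.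

How do the ketone and the complex lie against each other? The aromatic ring on C1 points away from the ring ligand of Ir4, and the opposite arrangement was not computed. Do H4 and H6 travel in one motion? At the saddle point the hydride lies nearer to carbon than to the metal but still bridges both, and the proton is on the move. How far has each hydrogen gone at each point? In the first minimum Ir4-H4 is 1.58 Å, at the saddle point 1.84 Å; C1-H4 is 1.30 Å at the transition state and 1.10 Å in the second minimum. In the first minimum N6-H6 is 1.02 Å, at the transition state 1.24 Å. In the second minimum O3-H6 measures 0.97 Å. The saddle-point length of O3-H6 is left out, as the method fixes it less well. What becomes of the carbonyl bond as the alcohol forms? O3-C1 measures 1.32 Å at the saddle point, against 1.22 Å in the first minimum and 1.43 Å in the second minimum. Does the metal hold N6 more tightly once the proton leaves? At the transition state Ir4-N6 is 2.08 Å; it is 2.15 Å in the first minimum and 1.92 Å in the second minimum. Does the sulfonylated nitrogen take part? In the first minimum Ir4-N7 is 2.11 Å, at the transition state 2.11 Å, in the second minimum 2.05 Å. How straight are the paths of the moving hydrogens? The angle Ir4-H4-C1 is 142° at the saddle, and at the transition state the angle N6-H6-O3 comes to 164°.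

What does the step cost? OrbMol v2 approximates ωB97M-V/def2-TZVPD; a small network trained at that level on like steps corrected its electronic energies. Zero-point energy is not part of the electronic energies, while a hydrogen moves in this step. Gas-phase electronic energy is meant, measured from the starting form. The step has to pass an activation barrier of 31.9 kcal/mol. A single conformer and arrangement of the partners was followed, and a lower one may exist. The step ends 15.9 kcal/mol above its start.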